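The forecaster thought first of the two drawn molecules as a dipole and an alkene. I write them down, with the labels on the atoms that react: `[CH:1]#[N+:2][NH-:9].COC(=O)C1=CC(=O)[CH:5]=[CH:4]C1=O>>COC(=O)C1=CC(=O)[C@H:5]2[NH:9][N:2]=[CH:1][C@H:4]2C1=O`.

The step drawn here, read from left to right, is a 1,3-dipolar cycloaddition of a nitrile imine to an alkene.

Partner A is `[CH:1]#[N+:2][NH-:9]`, which bears C1, N2 and N9, and partner B is `COC(=O)C1=CC(=O)[CH:5]=[CH:4]C1=O`, which bears C4 and C5.

I read the structures before anything else. C1 carries one hydrogen and is triple-bonded to N2. N2 bears the plus charge. N9 bears the minus charge and one hydrogen. So the two ends of the chain are C1 and N9. C4 and C5 are the two carbons of a ring double bond, and each carries one hydrogen. Each also sits next to a ring carbonyl group. An ester group stands on the other double bond of the six-membered ring.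

Now the bookkeeping. Two bonds form: C1-C4 and N9-C5. A five-membered ring closes, and it shares C4 and C5 with the six-membered ring. In the product, C1-N2 is drawn as a double bond and C4-C5 as a single bond. That settles what must change. How it changes is the next question, and I go back to the forecaster for that.

The forecaster judged the alkene of partner B to be strongly electron-poor. It reasoned that the carbonyl groups on both alkene carbons and the ester group made it so. It pictured partner A as a very reactive dipole with a high-lying filled orbital. It expected donation from that orbital into the empty orbital of the alkene. A small orbital gap should then give a low barrier. The forecaster also expected a strongly exothermic step from trading two pi bonds for two sigma bonds. A low barrier on such a path should mean an early transition state with long forming bonds. The forecaster reasoned that the filled orbital had its largest coefficient on C1. It thought the ester group would make C4 the more electrophilic alkene carbon. It expected C1-C4 to be the shorter of the two forming bonds at the transition state.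

That is the forecast. I turn to the calculation and take one item at a time.

Geometry comes first. How far apart are the reacting atoms at the saddle point? The optimised structure has C1-C4 at 2.28 Å at the transition state. The forecast of 2.20 Å for C1-C4 came out 0.08 Å too short, which counts as a hit.

I go to the second forming bond. The same structure has N9-C5 at 2.40 Å. The forecast of 2.55 Å for N9-C5 came out 0.15 Å too long, which counts as a hit.

I need a scale for those distances. The path ends with C1-C4 at 1.53 Å at the product end of the path and N9-C5 at 1.47 Å.

How many stages does the path have? Along the path the bonds change in one stage.

Bond orders are next. Charges are IAO charges and bond orders are Wiberg bond orders in the IAO basis, at B3LYP-D3(BJ)/def2-SVP. The saddle point carries C1-C4 with a bond order of 0.25 at the transition state and N9-C5 with a bond order of 0.21. Around the ring, the same point has C1-N2 with a bond order of 2.14, C4-C5 with a bond order of 1.56 and N2-N9 with a bond order of 1.50.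

How far have the forming bonds come? C1-C4 stands at 25% of its change in bond order, and N9-C5 stands at 20% of its change in bond order. The two forming bonds have made 23% of their change in bond order on average. The blind forecast that the transition state would be early holds: the transition state is early.

Now the electrons. How much charge has crossed between the molecules? Partner A has given up 0.17 e of charge at the transition state, and partner B has taken up 0.17 e of charge at the transition state.

I look at the frontier orbitals. The calculation places the HOMO of partner A at -6.5 eV at B3LYP-D3(BJ)/def2-SVP and the LUMO of partner B at -3.9 eV at B3LYP-D3(BJ)/def2-SVP. The opposite pairing has the HOMO of partner B at -7.5 eV at B3LYP-D3(BJ)/def2-SVP and the LUMO of partner A at -0.7 eV at B3LYP-D3(BJ)/def2-SVP. The gap from the HOMO of partner B to the LUMO of partner A at B3LYP-D3(BJ)/def2-SVP, 6.9 eV, is larger than the gap from the HOMO of partner A to the LUMO of partner B at B3LYP-D3(BJ)/def2-SVP, 2.7 eV.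

Energies remain. The setting, unless another is named: enthalpy, ωB97M-V/def2-TZVP//B3LYP-D3(BJ)/def2-SVP, the gas phase, with a barrier measured from the separated molecules.

What does it cost to bend the two molecules into their saddle-point shapes? The electronic distortion energy of partner A at B3LYP-D3(BJ)/def2-SVP in the gas phase, 10.7 kcal/mol, is larger than that of partner B, 3.1 kcal/mol. Then comes an electronic interaction energy of -17.7 kcal/mol between the two distorted partners at the transition state at B3LYP-D3(BJ)/def2-SVP in the gas phase.

The step itself has a -59.7 kcal/mol reaction energy between the separate, relaxed molecules of the two sides, in enthalpy at ωB97M-V/def2-TZVP//B3LYP-D3(BJ)/def2-SVP in the gas phase.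

One question is left. How high is the barrier? Measured from the complex, the step has a barrier that comes to 5.9 kcal/mol above the complex of the two partners, in enthalpy at ωB97M-V/def2-TZVP//B3LYP-D3(BJ)/def2-SVP in the gas phase. A second calculation gives a barrier that comes to 3.8 kcal/mol above the separated molecules, in enthalpy at B3LYP/6-31G(d)//B3LYP-D3(BJ)/def2-SVP in the gas phase. The main setting gives a barrier that comes to 0.1 kcal/mol above the separated molecules, in enthalpy at ωB97M-V/def2-TZVP//B3LYP-D3(BJ)/def2-SVP in the gas phase. The blind forecast of 7.0 kcal/mol for the barrier in enthalpy above the separated molecules at ωB97M-V/def2-TZVP//B3LYP-D3(BJ)/def2-SVP in the gas phase came out 6.9 kcal/mol too high.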